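`C=C/[CH:8]=[N+:6](/C)[CH2-:1].FC(F)(F)[CH:2]=[CH2:3]>>C=C[C@H:8]1[N:6](C)[CH2:1][C@H:2](C(F)(F)F)[CH2:3]1`

`C=C/[CH:8]=[N+:6](/C)[CH2-:1].C[Se][CH:2]=[CH2:3]>>C=C[C@@H:8]1[N:6](C)[CH2:1][C@@H:2]([Se]C)[CH2:3]1`

The pair shown is made of two reactions of a single class: each time, from left to right as drawn, a 1,3-dipolar cycloaddition of an azomethine ylide to an alkene.

The single change between the two structures lies on C2: the trifluoromethyl member carries a trifluoromethyl group there, the methylseleno member a methylseleno group, attached through selenium. The left-hand side of each reaction holds two molecules. One is the azomethine ylide, drawn with a positive charge on N6 and a negative charge on C1; N6 bears a methyl group and a double bond to C8, and C8 bears a vinyl group. The other is the alkene, with its double bond between C2 and C3 and C3 as a methylene end. The right-hand side of each reaction holds one neutral molecule, built on a five-membered ring of N6, C1, C2, C3 and C8. For both members, the same two new bonds appear: C8-C3 forms and C1-C2 forms. C8-N6 drops to a single bond, C3-C2 drops to a single bond, and the two formal charges are gone. The changed group stands directly on C2, an atom whose bonds change: on the left-hand side an alkene carbon, on the right-hand side the ring carbon between C1 and C3.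

Lower means more negative or less positive, and a lower member is named only where the two differ by more than 1.0 kcal/mol; a reaction energy is, for both members, the difference between the separate, relaxed molecules of the two sides, left-hand side subtracted from right-hand side; structures are not part of the comparison: reactants and products are those optimised at B3LYP-D3(BJ)/def2-SVP for both levels; the four reaction energies are electronic energies, computed for the gas phase.

At B3LYP-D3(BJ)/def2-SVP, -65.5 kcal/mol is computed as the reaction energy of the trifluoromethyl member, -59.7 kcal/mol as that of the methylseleno member; the difference comes to 5.8 kcal/mol, and the lower value belongs to the trifluoromethyl member.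

The trifluoromethyl member has a reaction energy of -57.9 kcal/mol at B3LYP-D3(BJ)/def2-TZVP, the methylseleno member one of -53.5 kcal/mol: a difference of 4.4 kcal/mol, and the trifluoromethyl member lies lower.

The difference, the methylseleno member's reaction energy less the trifluoromethyl member's, is itself a reaction energy: that of a formal exchange, the methylseleno member's reaction run forwards and the trifluoromethyl member's run backwards.

Putting B3LYP-D3(BJ)/def2-TZVP in place of B3LYP-D3(BJ)/def2-SVP shifts the trifluoromethyl member's reaction energy by +7.6 kcal/mol and the methylseleno member's by +6.2 kcal/mol; the difference was +5.8 kcal/mol and becomes +4.4 kcal/mol: a change of 1.4 kcal/mol.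

For 603 counted pairs from 487 reactions of the class, a reaction energy shifts by 6.9 kcal/mol in the median, a difference by 0.5 kcal/mol (sizes only); eight in ten differences change by 1.1 kcal/mol at most; 488 pairs can be ranked at B3LYP-D3(BJ)/def2-SVP, and at B3LYP-D3(BJ)/def2-TZVP the ranking is unchanged in 441, reversed in none and lost, as too close, in 47; this pair was itself counted for the class.

If a further pair from the class is to be judged, take the difference at B3LYP-D3(BJ)/def2-TZVP to be its value at B3LYP-D3(BJ)/def2-SVP: within 1.1 kcal/mol of that value eight times out of ten; the ranking is kept in 441 of 488 ranked pairs; single reaction energies are shifted at least twice as much, 6.9 kcal/mol against 0.5 kcal/mol in the median; what is measured is the change of level, not the error of either level.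

For this pair the rule is off by 1.4 kcal/mol, a miss outside the 1.1 kcal/mol that covers eight pairs in ten; and the trifluoromethyl member keeps the lower reaction energy from B3LYP-D3(BJ)/def2-SVP to B3LYP-D3(BJ)/def2-TZVP.

How often such an estimate holds was counted on some computed cases of the class; for further cases it may hold less often.

With the geometries unchanged, a better level, ωB97M-V/def2-TZVP, gives reaction energies of -73.3 kcal/mol for the trifluoromethyl member and -68.2 kcal/mol for the methylseleno member.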